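Question: in `C[CH:3]=[C:7]=O.CC(C)[C:5](C)=[C:2]=O>>CC(C)[C@:5]1(C)[C:7](=O)[C@@H:3](C)[C:2]1=O`, which bonds are made, which bonds lose order, and what sits at each reacting atom?

The step drawn here, read from left to right, is a [2+2] cycloaddition of two ketenes to a cyclobutane-1,3-dione.

Two bonds have to be made: C3-C2 forms and C7-C5 forms, and each of these new carbon-carbon single bonds joins one molecule to the other. Nothing has to be broken outright, but two double bonds are given up: C3-C7 drops to a single bond, and C5-C2 drops to a single bond.

The atoms that carry these changes are read off the two reactants. In `C[CH:3]=[C:7]=O`, C3 bears one hydrogen and one methyl group and is double-bonded to C7, while C7 bears no hydrogen and is double-bonded to oxygen as well. In `CC(C)[C:5](C)=[C:2]=O`, C5 bears a methyl group and an isopropyl group, with no hydrogen, and is double-bonded to C2, while C2 is double-bonded to oxygen as well.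

The pairing of the atoms is head to tail. Each carbon that carries substituents, C3 or C5, bonds to the oxygen-bearing carbon of the other molecule, C2 or C7. The two oxygen-bearing carbons stay unbonded to each other, and so do C3 and C5. No atom leaves, and each of the two oxygen atoms stays doubly bonded to its carbon.

In the product `CC(C)[C@:5]1(C)[C:7](=O)[C@@H:3](C)[C:2]1=O`, the new feature is a ring of four carbon atoms, with C5, C7, C3 and C2 in that sequence. C7 and C2 are now ketone carbons of the ring, C3 bears its hydrogen and methyl group, and C5 is a quaternary carbon with its methyl and isopropyl groups. C3 and C5 are both drawn with a defined configuration.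

Counted from the separated molecules; in this class two molecules meet at the saddle point; all at B3LYP-D3(BJ)/def2-SVP in the gas phase, the geometries and harmonic frequencies too.

Vibrations keep half a quantum each even at absolute zero: the zero-point energy; its change on the way to the saddle point goes into the barrier.

A correction of +1.6 kcal/mol leads from 17.6 kcal/mol in electronic energy to 19.2 kcal/mol with zero-point energy.

Four in five of 99 counted reactions of the class show a correction from +0.7 kcal/mol to +1.7 kcal/mol, median +1.2 kcal/mol.

For a further reaction of the class: its electronic barrier plus 1.2 kcal/mol, margin 0.5 kcal/mol: enough in at least four of five counted reactions.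

17.6 kcal/mol plus 1.2 kcal/mol makes 18.8 kcal/mol; computed: 19.2 kcal/mol; the gap, 0.4 kcal/mol, lies inside the margin.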